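`CC(=O)[C:7]#[N+:9][O-:4].N#CC[N:6]=[CH2:3]`

An acetyl group on C7 and a cyanomethyl group on N6 are what the drawing places beside the reacting atoms in `CC(=O)[C:7]#[N+:9][O-:4].N#CC[N:6]=[CH2:3]>>CC(=O)[C:7]1=[N:9][O:4][CH2:3][N:6]1CC#N`. As drawn, from left to right, this step is a 1,3-dipolar cycloaddition of a nitrile oxide to an imine. In `CC(=O)[C:7]#[N+:9][O-:4]`, C7 is triply bonded to N9, which carries a formal positive charge and is singly bonded to O4, which carries a formal negative charge. In `[CH2:3]=[N:6]CC#N`, N6 is doubly bonded to C3, a methylene carbon with two hydrogens and no further substituent. Two bonds form, C7-N6 and O4-C3, and they join the two molecules into the five-membered ring of `CC(=O)[C:7]1=[N:9][O:4][CH2:3][N:6]1CC#N`. The N6-C3 bond drops to a single bond. The C7-N9 bond, drawn triple in the reactant, is drawn double in the product. Neither N9 nor O4 carries a formal charge in the product, where O4 is bonded to N9 and C3, and N6 is bonded to three carbons: C7, C3 and the methylene carbon of the cyanomethyl group. Nothing was optimised in a solvent model: the gas-phase geometries are kept, and the energy in such a model is computed on them as they are; the zero of every barrier is the separated molecules; barriers are told in electronic energy, at B3LYP-D3(BJ)/def2-SVP. From the gas phase to a conductor-like polarizable continuum model of toluene this step's barrier goes from 3.1 kcal/mol to 4.1 kcal/mol; that makes a shift of +1.0 kcal/mol. With 73 steps of this class counted, the median shift of the barrier is +1.1 kcal/mol; eight of ten lie between +0.4 kcal/mol and +1.7 kcal/mol; this step is one of the counted; it lies within that span. Should a further step of the class come up, add 1.1 kcal/mol to the value in the gas phase, and the result estimates that step's barrier in the conductor-like model of toluene; the margin that goes with the estimate is 0.7 kcal/mol (so far does the span reach from its median); what the margin covers is the shift's spread among the counted steps, not a model's error; the margin of this class is larger than half of its median shift (0.7 kcal/mol against 1.1 kcal/mol): in eight of ten counted steps the barrier shifts the same way, by +0.4 kcal/mol at one end and +1.7 kcal/mol at the other. For the step at hand, 3.1 kcal/mol plus 1.1 kcal/mol gives 4.2 kcal/mol; the barrier computed in the conductor-like model of toluene is 4.1 kcal/mol; the two lie 0.1 kcal/mol apart, inside the margin; had nothing been added, 1.0 kcal/mol would lie between the two.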